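`C#CC[C@@H:6]([C:3]#[CH:9])[OH:4]`

Read from the drawing, C6 of the reactant is a stereocentre that bears a hydroxyl group with oxygen O4, one hydrogen, a methylene group leading on to a terminal alkyne, and an ethynyl group whose inner carbon is C3 and whose terminal carbon, C9, carries one hydrogen: `C#CC[C@@H:6]([C:3]#[CH:9])[OH:4]>>C#CC[CH:6]=[C:3]=[CH:9][OH:4]`. What changes in this step is this: a carbon-oxygen bond forms, a carbon-oxygen bond breaks, a carbon-carbon single bond becomes a double bond and a carbon-carbon triple bond becomes a double bond; the class of this step holds steps that start from one molecule, taken from two public data sets and computed anew, that share one pattern of such changes with it. Membership goes by the changing bonds and by which of them share an atom, not by what else the molecule bears; the largest member has 8 non-hydrogen atoms. The reactant is a secondary alcohol on a chain of six carbons with an alkyne at each end. C6 and C9 are both bonded to C3 as drawn, so the oxygen moves between the two ends of a three-carbon unit. O4-C6 breaks and O4-C9 forms in the same step. C3-C9 drops to a double bond, and C6-C3 rises to a double bond. At the saddle point O4, C6, C3 and C9 form a ring of four atoms. The product is an allenol with no stereocentre: C3 now stands between two double bonds and bears no hydrogen, C9 bears O4 and one hydrogen, and C6 bears one hydrogen and the methylene group. Electronic energies in the gas phase, barriers from the minimum at the reactant end of the path; both levels on geometries from B3LYP-D3(BJ)/def2-SVP. Between B3LYP-D3(BJ)/def2-SVP and ωB97M-V/def2-TZVP this step's barrier moves by -0.3 kcal/mol: from 67.1 kcal/mol to 66.8 kcal/mol. For that change the class's median is +0.1 kcal/mol over 34 steps computed alike; eight of ten lie between -0.8 kcal/mol and +3.0 kcal/mol; this step lies inside that span. The class's median move is small, +0.1 kcal/mol, so it is the allowance that counts; for a next step of this class computed alike, add the class's median to its barrier at B3LYP-D3(BJ)/def2-SVP and allow 2.9 kcal/mol either way for the barrier at ωB97M-V/def2-TZVP: the sum lay that near in eight of ten or more of the steps counted. This step's own barriers, 67.1 kcal/mol at B3LYP-D3(BJ)/def2-SVP and 66.8 kcal/mol at ωB97M-V/def2-TZVP, differ by 0.3 kcal/mol; the sum with the median, 67.2 kcal/mol, is 0.4 kcal/mol off, within the allowance; on this step the median added makes the miss larger, not smaller. This step belongs to the 34 steps counted.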